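Exam question: follow `[CH:9]#[N+:8][NH-:7].C[C:6](C1CCC1)=[CH2:1]>>C[C@:6]1(C2CCC2)[NH:7][N:8]=[CH:9][CH2:1]1` from the reactant end of its path to the product end, and state where the transition state lies and how high it stands.

Answer: two bonds have to be made, C9-C1 and N7-C6, and no bond is drawn as breaking. C9-N8 drops to a double bond and C1-C6 drops to a single bond. In `[CH:9]#[N+:8][NH-:7]` the chain of three atoms runs C9, N8, N7: C9 carries one hydrogen and is triply bonded to N8, N8 bears the formal positive charge, and N7 bears a hydrogen and the formal negative charge. In `C[C:6](C1CCC1)=[CH2:1]` C1 is a methylene end, doubly bonded to C6, and C6 carries a methyl group and a cyclobutyl ring. C9 is joined to C1 and N7 to C6, so a ring closes. In `C[C@:6]1(C2CCC2)[NH:7][N:8]=[CH:9][CH2:1]1` that ring has five members, C6, N7, N8, C9 and C1. C6 keeps its methyl group and its cyclobutyl ring and is now a stereocentre, N7 keeps its hydrogen, and C9-N8 is the one double bond of the ring.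

As drawn, from left to right, this step is a 1,3-dipolar cycloaddition of a nitrile imine to an alkene.

For the energies, what follows is electronic energy at B3LYP-D3(BJ)/def2-SVP in the gas phase, with each barrier counted from the complex of the two partners, wherever nothing else is named. For the bonds, the bond orders are of Wiberg's kind, in the IAO basis.

The atoms to watch along the path are the pairs C9 with C1 and N7 with C6: 25% of the way along the stretch of the path in which the bonds change, the electronic energy at B3LYP-D3(BJ)/def2-SVP in the gas phase lies 10.1 kcal/mol above the complex of the two partners; C9-C1 measures 2.32 Å (bond order 0.23), N7-C6 measures 2.56 Å (0.15).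

Where does the transition state lie? The transition state comes at 29% of the stretch of the path in which the bonds change.

How high does it stand? The calculation gives a 10.3 kcal/mol barrier at B3LYP-D3(BJ)/def2-SVP in the gas phase, in electronic energy, above the complex of the two partners. Beside it stands a 13.0 kcal/mol barrier at ωB97M-V/def2-TZVP//B3LYP-D3(BJ)/def2-SVP in the gas phase, in electronic energy, above the complex of the two partners.

How far have the two forming bonds come at the transition state, counted by bond order? The two forming bonds have made 23% of their change in bond order at the transition state, on average: by that measure (under 40% early, over 60% late) it is early; where it lies on the way, in per cent of the stretch, is another measure. The path runs in one stage.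

Turn to C9-C1 and N7-C6 once more: 74% of the way along the stretch of the path in which the bonds change, the electronic energy at B3LYP-D3(BJ)/def2-SVP in the gas phase lies 21.8 kcal/mol below the complex of the two partners; C9-C1 measures 1.63 Å (bond order 0.92), N7-C6 measures 2.09 Å (0.65).

The point at 74% of that stretch is not the path's end: its energy stands 35.7 kcal/mol above the minimum at the product end of the path. The step as a whole has a -57.5 kcal/mol reaction energy at B3LYP-D3(BJ)/def2-SVP in the gas phase, in electronic energy, between the minima at the two ends of the path.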